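Faced with `COC(=O)[C:7]#[N+:6][N-:4]C.COC[C:9](C)=[CH2:2]>>COC[C@:9]1(C)[C:7](C(=O)OC)=[N:6][N:4](C)[CH2:2]1`, one would look first to the ester group on C7, which should draw electron density toward itself and make that terminus the electrophilic end of the dipole. As drawn, from left to right, this step is a 1,3-dipolar cycloaddition of a nitrile imine to an alkene. Partner A is `C[N-:4][N+:6]#[C:7]C(=O)OC`, which bears N4, N6 and C7, and partner B is `[CH2:2]=[C:9](C)COC`, which bears C2 and C9.

The drawn structures fix the connections. C7 carries the ester group and is joined to N6, N6 is joined to N4, and N4 carries a methyl group. In partner B, C9 carries a methyl group and a methoxymethyl group, and C2 is the terminal methylene. The bonds C7-C9 and N4-C2 form in the same step, and the C9-C2 bond drops to a single bond. The product is a five-membered ring of C7, N6, N4, C2 and C9, in which C7 and N6 are joined by a double bond and C9 is a quaternary carbon.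

From these structures alone, one would expect C7 to have an awkward approach to C9, a carbon that already carries two substituents. The forecaster reasoned that this load on C9 and a poorer electronic match should push the C7-C9 contact outward. It reasoned that C2 should be the electron-richest and most exposed alkene carbon. The forecaster assumed that N4 would be modestly nucleophilic toward that open methylene. The forecaster expected N4-C2 to be the shorter contact and C7-C9 the longer, less developed one.

For the height of the barrier, the forecaster reasoned that an electronic cost would combine with an entropic penalty for bringing two molecules together. It argued that the quaternary centre at C9 and the mismatched polarity would add a further amount. To the forecaster, the ring would already be clearly shaped at the saddle point and the alkene noticeably pyramidalized. The forecaster concluded that the transition state would be central.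

Unless something else is named, an energy here is a free energy (harmonic, 1 M) at ωB97M-V/def2-TZVP on geometries from B3LYP-D3(BJ)/def2-SVP in the gas phase and a barrier is counted from the separated molecules. The climb begins with the electronic picture, where the calculation finds a 4.3 kcal/mol barrier at B3LYP-D3(BJ)/def2-SVP in the gas phase, in electronic energy, above the separated molecules. On the geometries optimised at B3LYP-D3(BJ)/def2-SVP, the saddle point's and those of the minima on both sides, the barrier in free energy (harmonic, 1 M) above the separated molecules in the gas phase comes to 16.6 kcal/mol at B3LYP-D3(BJ)/def2-SVP, 21.6 kcal/mol at ωB97X-D/6-311+G(d,p), 20.1 kcal/mol at ωB97X-D/def2-SVP, 23.7 kcal/mol at ωB97X-D/def2-TZVP and 21.9 kcal/mol at ωB97M-V/def2-TZVP. The blind forecast of 23.0 kcal/mol for the barrier in free energy (harmonic, 1 M) above the separated molecules at ωB97M-V/def2-TZVP//B3LYP-D3(BJ)/def2-SVP in the gas phase proved 1.1 kcal/mol too high, which counts as a hit.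

Two solvents can then be tried on the step. In the polar case, going from the gas phase to the SMD (solvation model based on density) continuum model of acetonitrile at B3LYP-D3(BJ)/def2-SVP, in electronic energy, raises the barrier, counted from the separated molecules, by 1.5 kcal/mol. For the other medium, going from the gas phase to the SMD (solvation model based on density) continuum model of toluene at B3LYP-D3(BJ)/def2-SVP, in electronic energy, raises the barrier, counted from the separated molecules, by 1.1 kcal/mol. Back in the isolated molecules, the whole step comes with a -55.1 kcal/mol reaction energy at ωB97M-V/def2-TZVP//B3LYP-D3(BJ)/def2-SVP in the gas phase, in free energy (harmonic, 1 M), between the separate, relaxed molecules of the two sides. Between the two ends, the path runs in one stage.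

What do the two partners bring to the encounter? Partner A has the HOMO of partner A at -6.5 eV at B3LYP-D3(BJ)/def2-SVP and the LUMO of partner A at -1.3 eV at B3LYP-D3(BJ)/def2-SVP. Partner B has the HOMO of partner B at -7.0 eV at B3LYP-D3(BJ)/def2-SVP and the LUMO of partner B at 0.2 eV at B3LYP-D3(BJ)/def2-SVP. Of the two frontier pairings, the gap from the HOMO of partner B to the LUMO of partner A at B3LYP-D3(BJ)/def2-SVP, 5.8 eV, is smaller than the gap from the HOMO of partner A to the LUMO of partner B at B3LYP-D3(BJ)/def2-SVP, 6.7 eV. The cost of reshaping each molecule comes next: the electronic distortion energy of partner A at B3LYP-D3(BJ)/def2-SVP in the gas phase, 13.3 kcal/mol, is larger than that of partner B, 5.4 kcal/mol. The reshaped partners meet with an electronic interaction energy of -14.3 kcal/mol between the two distorted partners at the transition state at B3LYP-D3(BJ)/def2-SVP in the gas phase.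

Now the geometry of the saddle point itself. The optimised structure has C7-C9 at 2.36 Å at the transition state. The forecast of 2.45 Å for C7-C9 proved 0.09 Å too long, which counts as a hit. The contact at the nitrogen end stands at N4-C2 at 2.41 Å. The forecast of 2.15 Å for N4-C2 proved 0.26 Å too short. The closed ring has C7-C9 at 1.53 Å at the product end of the path and N4-C2 at 1.46 Å.

How far have the bonds come at that point? The bond orders are of Wiberg's kind, in the IAO basis, at B3LYP-D3(BJ)/def2-SVP. The new contacts show C7-C9 with a bond order of 0.23 at the transition state and N4-C2 with a bond order of 0.21. Among the bonds already present in the partners, the calculation has C7-N6 with a bond order of 1.99, C9-C2 with a bond order of 1.65 and N4-N6 with a bond order of 1.52. C7-C9 has made 24% of its change in bond order, and N4-C2 has made 21% of its change in bond order. The two forming bonds have made 23% of their change in bond order on average. The blind forecast that the transition state would be central does not hold: the transition state is early.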